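Question: for the reaction `O[CH:4]=[O:7].CC(C)[CH2:6][OH:8]>>O[CH2:4][OH:7].CC(C)[CH:6]=[O:8]`, how high is the barrier, how long are C4-H6 and O8-H8 at the saddle point, and where between the two sides does the transition state stand?

On seeing the structures, the forecaster pictured a double hydrogen transfer between the alcohol `CC(C)[CH2:6][OH:8]` and the carbonyl group of `[O:7]=[CH:4]O`. It reasoned that H6 would go over as a hydride and H8 as a proton. The forecaster judged the acid carbonyl to be a poor acceptor, since its neighbouring hydroxyl oxygen should stabilise it and make C4 weakly electrophilic. It reasoned that this stabilisation would be given up in the diol product. The forecaster argued that an aldehyde acceptor would give an easier transfer, and it expected the cost of the unfavourable product side to be added in part to that reference barrier. It thought that the close contact of the two partners in the compact ring would take a small amount off again. That was how the forecaster arrived at its barrier.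

On the look of the transition state, the forecaster reasoned that a step with costly products should have a saddle point on the product side, and it committed to a late one. H6 was therefore expected to sit close to C4, which should make the new bond to C4 shorter than the old one to C6. For the proton, the forecaster thought that the transfer between the two oxygens should be easy. It reasoned that the hydride shift would leave O7 basic and O8 acidic. From this the forecaster inferred a stretched O8-H8 bond with H8 roughly between the two oxygens.

What the drawn structures themselves show is this. C4-H6 and O7-H8 form, C6-H6 and O8-H8 break. C6-O8 rises to a double bond in `CC(C)[CH:6]=[O:8]`, and C4-O7 drops to a single bond in `O[CH2:4][OH:7]`. The reacting atoms C6, H6, C4, O7, H8 and O8 make up a ring of six atoms at the transition state.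

The saddle point and the energies are the RGD1 data set's: electronic energies at B3LYP-D3/TZVP in the gas phase, each side as the set optimised it, each molecule on its own. The set assigned the saddle point to this reaction with a trained classifier and reports no path followed from it at a DFT level. Bond orders (Wiberg, IAO basis) and IAO charges are ours, at B3LYP-D3(BJ)/def2-SVP on the set's geometries.

The hydride comes up for inspection at the start. The optimised saddle point has a C4-H6 distance of 1.32 Å at the transition state, beside a C6-H6 distance of 1.37 Å. On the new bond to carbon: the forecast of 1.25 Å for C4-H6 came out 0.07 Å too short, which counts as a hit. For the proton the same structure shows an O8-H8 distance of 1.24 Å and an O7-H8 distance of 1.16 Å. The forecast of 1.25 Å for O8-H8 came out 0.01 Å too long, which counts as a hit.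

The bond orders tell how the two hydrogens are shared. Among the forming bonds, the bond order of C4-H6 at the transition state, 0.49, and that of O7-H8, 0.48, are about the same. Among the breaking bonds, the bond order of C6-H6 at the transition state, 0.43, and that of O8-H8, 0.39, are about the same. The two carbon-oxygen bonds of the ring appear as C6-O8 with a bond order of 1.33 at the transition state and C4-O7 with a bond order of 1.27. Expressed as shares of the whole change, C4-H6 has made 53% of its change in bond order, and O8-H8 has made 55% of its change in bond order. On average the four forming and breaking bonds stand at 54% of their change in bond order. The analysis also yields a synchronicity of 0.99 at the transition state. As to the place of the saddle point between the two sides, the blind forecast that the transition state would be late does not hold: this is a central transition state.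

The energies remain. The products stand at an 8.6 kcal/mol reaction energy. The way back has a 21.3 kcal/mol reverse barrier above the separate products. In the forward direction the calculation gives a barrier of 30.0 kcal/mol above the separate reactants. Regarding this height, the blind forecast of 36.0 kcal/mol for the barrier came out 6.0 kcal/mol too high. A second calculation, at the more reliable ωB97M-V/def2-TZVP//B3LYP-D3(BJ)/def2-SVP and with each molecule at its lowest located minimum, gives this step a forward barrier of 38.3 kcal/mol and a reaction energy of +14.3 kcal/mol.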